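Which bonds have to be made and broken, atom label by atom label, in `C[C:4](C(C#N)C#N)([CH3:5])[N+:7](C)(C)[O-:6]>>C[C:4](C(C#N)C#N)=[CH2:5].C[N:7](C)[OH:6]`? The step drawn here, read from left to right, is a Cope elimination. You can read three drawn changes off the labels: H5-O6 forms, H5-C5 breaks and C4-N7 breaks. What is the starting molecule? It is one neutral molecule with two formal charges: N7 is positive and carries two methyl groups and C4, and O6, bonded to N7, is negative. What sits at C4? You find N7, two methyl carbons, one of them labelled C5, and a carbon bearing two cyano groups and one hydrogen. H5 is one of the three hydrogens on C5, and it passes from C5 to O6. C5-C4 rises to a double bond, which gives you an alkene with a methylene end at C5. And the other product? It is a neutral hydroxylamine: N7 with its two methyl groups, bonded to O6, with the former H5 on O6. As its zero a barrier has the reactant at its lowest located minimum; all barriers rest on electronic energies from B3LYP-D3(BJ)/def2-SVP; nothing was optimised in a solvent model: the gas-phase geometries are kept, and the energy in such a model is computed on them as they are. This step's barrier stands at 19.0 kcal/mol in the gas phase and at 22.4 kcal/mol in a conductor-like polarizable continuum model of acetonitrile, a shift of +3.4 kcal/mol with the change of medium. In the class as counted, 86 steps, the median shift of the barrier is +4.5 kcal/mol; eight of ten lie between +2.5 kcal/mol and +5.6 kcal/mol; this step does not belong to those counted and lies within that span. If a further step of this class is in question, add 4.5 kcal/mol to the value in the gas phase, and the result estimates that step's barrier in the conductor-like model of acetonitrile; the margin on that is 2.0 kcal/mol (so far does the span reach from its median); that margin is on the change of medium alone. With this step's own numbers the rule reads 19.0 kcal/mol plus 4.5 kcal/mol, or 23.5 kcal/mol, and the calculation in the conductor-like model of acetonitrile has 22.4 kcal/mol, and that leaves 1.1 kcal/mol, inside the margin; had nothing been added, 3.4 kcal/mol would lie between the two. With the geometries unchanged, a better level, ωB97M-V/def2-TZVP, gives this step a gas-phase barrier of 27.7 kcal/mol.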